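Which groups sit at the reacting atoms in `C[S@:8](=O)[O:9][CH2:1][C:2](CC#N)=[CH2:3]>>C[S@@:8](=O)([CH2:3][C:2](CC#N)=[CH2:1])=[O:9]`? On the left, S8 carries a methyl group and a doubly bonded oxygen, and its third partner is O9, the oxygen that links it to the methylene carbon C1. C1 is joined to C2, and C2 bears a cyanomethyl group and a double bond to the terminal methylene carbon C3. As drawn, from left to right, this step is a [2,3] rearrangement of an allyl sulfinate to an allyl sulfone. What changes between the two sides, then? You can read two changes of partner straight off the drawing: C3-S8 forms and C1-O9 breaks. And the multiple bonds? C3-C2 drops to a single bond, C2-C1 rises to a double bond, and O9-S8 rises to a double bond. What do you have on the right? S8 has four partners: the methyl group, C3 and two doubly bonded oxygens. C3 is the methylene carbon between S8 and C2, and C1 is the terminal methylene carbon. Where do the reacting atoms stand at the saddle point? S8, O9, C1, C2 and C3 form a ring of five atoms. Every barrier here is an electronic energy at B3LYP-D3(BJ)/def2-SVP; as its zero a barrier has the reactant at its lowest located minimum; a solvent model enters by single points alone, on the geometries optimised in the gas phase. From a conductor-like polarizable continuum model of acetonitrile to the SMD (solvation model based on density) continuum model of acetonitrile this step's barrier goes from 34.6 kcal/mol to 34.9 kcal/mol; the shift with the change of model is +0.3 kcal/mol. Across the 96 steps counted in this class, the same change of model shifts the barrier by +0.5 kcal/mol in the median, and by +0.3 kcal/mol to +0.9 kcal/mol in eight of ten; this step is one of the counted; it lies at the lower edge of that span. When a further step of the class is taken up, to get the barrier in the SMD model of acetonitrile, add 0.5 kcal/mol to the one in the conductor-like model of acetonitrile; the margin that goes with the estimate is 0.4 kcal/mol (so far does the span reach from its median); what the margin covers is the shift's spread among the counted steps, not a model's error; the margin of this class is larger than half of its median shift (0.4 kcal/mol against 0.5 kcal/mol): in eight of ten counted steps the barrier shifts the same way, by +0.3 kcal/mol at one end and +0.9 kcal/mol at the other. Carried out on this step, the rule gives 34.6 kcal/mol plus 0.5 kcal/mol, that is 35.1 kcal/mol, and the calculation in the SMD model of acetonitrile has 34.9 kcal/mol; the two lie 0.2 kcal/mol apart, inside the margin; the barrier in the conductor-like model of acetonitrile, left as it is, lies 0.3 kcal/mol from the value computed in the SMD model of acetonitrile.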